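Start with the drawing: `COCN=[C:9]=[N:1]COC` has a central carbon, C9, doubly bonded to two nitrogens, and each nitrogen carries a methoxymethyl group, a chain with an ether oxygen one carbon away from the nitrogen. The other member, `C(=NC1CC1)=NC1CC1`, has the same central carbon with a cyclopropyl ring on each nitrogen. Both meet acetic acid, `C[C:2](=[O:7])[OH:5]`, with its carbonyl oxygen O7 and its acidic hydrogen H5 on O5. The methoxymethyl reaction as drawn is `COCN=[C:9]=[N:1]COC.C[C:2](=[O:7])[OH:5]>>COC/N=[C:9](/[NH:1]COC)[O:7][C:2](C)=[O:5]`. Two bonds form, N1-H5 and C9-O7, and O5-H5 breaks. The group that varies stands directly on N1, an atom that gains a bond, and N1 is bonded to C9, which gains a bond too.

The forecaster reasoned that a cyclopropyl ring would donate electron density toward N1 and make its lone pair more available, so that N1 would take up H5 more readily. It reasoned that the ether oxygen of the methoxymethyl group would pull electron density away and make N1 less basic. The forecaster thought the same pull would make C9 somewhat more electrophilic toward O7, and it judged that this would work the other way. The forecaster argued that protonation of the nitrogen should be the more demanding part, so it expected the donor to decide the matter. The forecaster concluded that the cyclopropyl member would have the lower barrier, and it guessed a size for the gap.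

Energies are given in electronic energy at ωB97M-V/def2-TZVP//B3LYP-D3(BJ)/def2-SVP in the gas phase, unless something else is named, and a barrier is counted from the separated molecules. On the two barriers, the blind forecast that the cyclopropyl member would have the lower barrier holds: the barrier in electronic energy above the separated molecules at ωB97M-V/def2-TZVP//B3LYP-D3(BJ)/def2-SVP in the gas phase for the cyclopropyl member, 7.5 kcal/mol, is lower than that for the methoxymethyl member, 8.9 kcal/mol. The blind forecast of 1.5 kcal/mol for the gap by which the cyclopropyl member would lie below the other, both barriers taken in electronic energy above the separated molecules at ωB97M-V/def2-TZVP//B3LYP-D3(BJ)/def2-SVP in the gas phase, came out 0.1 kcal/mol too large, which counts as a hit. With the group on N1 swapped, the barrier in electronic energy above the separated molecules at ωB97M-V/def2-TZVP//B3LYP-D3(BJ)/def2-SVP in the gas phase of the methoxymethyl member lies 1.4 kcal/mol above that of the cyclopropyl member. The pair also has a second reading, where the barrier in electronic energy above the separated molecules at B3LYP-D3(BJ)/def2-SVP in the gas phase for the methoxymethyl member, 2.8 kcal/mol, is higher than that for the cyclopropyl member, 1.1 kcal/mol. The step ends at the product, `COC/N=C(/NCOC)OC(C)=O` for the methoxymethyl member, and the reaction energy in electronic energy between the separate, relaxed molecules of the two sides at ωB97M-V/def2-TZVP//B3LYP-D3(BJ)/def2-SVP in the gas phase for the methoxymethyl member, -21.1 kcal/mol, is lower than that for the cyclopropyl member, -18.8 kcal/mol.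

What do the two transition states look like? The bond orders are of Wiberg's kind, in the IAO basis, at B3LYP-D3(BJ)/def2-SVP. The transition state is central in both members. Seen as a whole, the two members are about the same in the mean share of their change in bond order that the three forming and breaking bonds have made and the synchronicity, all at the transition state.

The varied group stands on N1. The bond to ask about next is N1-H5, the one that brings H5 onto that nitrogen. At that nitrogen, N1-H5 at the transition state of the cyclopropyl member, 1.13 Å, is shorter than that bond at the transition state of the methoxymethyl member, 1.18 Å. One atom along sits the new bond to C9, where C9-O7 at the transition state of the methoxymethyl member, 2.08 Å, is shorter than that bond at the transition state of the cyclopropyl member, 2.13 Å. Within each member the two new bonds can be set against each other. At the transition state of the cyclopropyl member, N1-H5 is further along than C9-O7, and N1-H5 is further along than C9-O7 at the transition state of the methoxymethyl member. H5 has a bond to leave and a bond to make. At the transition state of the cyclopropyl member, O5-H5 and N1-H5 are about equally far along, and O5-H5 and N1-H5 are about equally far along at the transition state of the methoxymethyl member. On the side of the bond that breaks, O5-H5 at the transition state of the methoxymethyl member, 1.32 Å, is shorter than that bond at the transition state of the cyclopropyl member, 1.40 Å.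

Does the O5-H5 distance at the transition state go along with the barrier here?

In this pair the lower barrier in electronic energy above the separated molecules at ωB97M-V/def2-TZVP//B3LYP-D3(BJ)/def2-SVP in the gas phase goes with the longer O5-H5 distance at the transition state.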